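`O[CH:1]([OH:5])[CH3:8].O=[C:4]=[NH:7]`

Six atoms make up the ring in which the bonds change at the saddle point: C1, O5, H5, N7, C4 and C8. What exactly has to happen inside it? The reactant `O[CH:1]([OH:5])[CH3:8]` holds the methyl carbon C8 on C1, and O5 on C1 carries H5. Its partner `O=[C:4]=[NH:7]` offers C4 and N7. C8-C4 forms and H5-N7 forms, while C1-C8 breaks and O5-H5 breaks. C1-O5 gains double-bond character and N7-C4 drops to a single bond. The drawn result is `O=CO` beside `CC(N)=O`.

Where do the structures behind any energy come from? The saddle point and the minima on both sides were optimised at B3LYP-D3(BJ)/def2-SVP. M06-2X/def2-TZVP and ωB97M-V/def2-TZVP enter as single points on those structures. A sceptic has to ask three things of this arrangement. How high is the barrier at each level? What is the reaction energy at each level? And how far does each single point stand from the geometry's own level?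

Barriers are counted from the separated molecules; unless something else is named they are given in electronic energy, in the gas phase, at B3LYP-D3(BJ)/def2-SVP. The calculation assigns the step a barrier of 59.1 kcal/mol in electronic energy above the separated molecules at B3LYP-D3(BJ)/def2-SVP in the gas phase. What does the next level give for the same saddle point? Its single point brings a barrier of 67.4 kcal/mol in electronic energy above the separated molecules at M06-2X/def2-TZVP//B3LYP-D3(BJ)/def2-SVP in the gas phase. And the remaining level? Here the step carries a barrier of 67.8 kcal/mol in electronic energy above the separated molecules at ωB97M-V/def2-TZVP//B3LYP-D3(BJ)/def2-SVP in the gas phase.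

Now the two sides of the step, products against reactants. The geometry's own level delivers a reaction energy in electronic energy between the separate, relaxed molecules of the two sides at B3LYP-D3(BJ)/def2-SVP in the gas phase that comes to -18.0 kcal/mol. Next stands a reaction energy in electronic energy between the separate, relaxed molecules of the two sides at M06-2X/def2-TZVP//B3LYP-D3(BJ)/def2-SVP in the gas phase that comes to -13.6 kcal/mol. The last single point brings a reaction energy in electronic energy between the separate, relaxed molecules of the two sides at ωB97M-V/def2-TZVP//B3LYP-D3(BJ)/def2-SVP in the gas phase that comes to -15.8 kcal/mol.

One question remains open, the size and direction of each shift in the barrier, taken in the same order of levels. In electronic energy in the gas phase, the change from B3LYP-D3(BJ)/def2-SVP to M06-2X/def2-TZVP//B3LYP-D3(BJ)/def2-SVP raises the barrier, counted from the separated molecules, by 8.3 kcal/mol. For the remaining level, in electronic energy in the gas phase, the change from B3LYP-D3(BJ)/def2-SVP to ωB97M-V/def2-TZVP//B3LYP-D3(BJ)/def2-SVP raises the barrier, counted from the separated molecules, by 8.7 kcal/mol.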